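`[CH2:5]=[O+:9][O-:4].CC(=O)O[CH:1]=[C:2](C)C>>CC(=O)O[C@H:1]1[O:4][O:9][CH2:5][C:2]1(C)C`

`[CH2:5]=[O+:9][O-:4].CC(=O)OC[CH:1]=[C:2](C)C>>CC(=O)OC[C@@H:1]1[O:4][O:9][CH2:5][C:2]1(C)C`

Taken from left to right as drawn, the one reaction is a 1,3-dipolar cycloaddition of a carbonyl oxide to an alkene and so is the other.

The acetoxy member and the acetoxymethyl member differ at a single point, the group on C1: an acetoxy group in the former, and in the latter an acetoxymethyl group, which has one methylene carbon between C1 and the ester oxygen. On the left-hand side of each reaction stand two molecules: the carbonyl oxide, with C5 doubly bonded to O9, a positive charge on O9 and a negative charge on O4, and an alkene whose double bond joins C1 and C2. On the right-hand side stands one molecule, a five-membered ring with two adjacent oxygen atoms. In both members the right-hand side has two bonds that the left-hand side lacks, C5-C2 and O4-C1. C5-O9 drops to a single bond, C2-C1 drops to a single bond, and the formal charges on O9 and O4 are gone; no bond is lost entirely. In the acetoxy member the ester oxygen is bonded directly to C1 on both sides, and C1 is an atom whose bonds change. In the acetoxymethyl member the group stands on the same atom through its methylene carbon, and the ester oxygen lies two bonds from C1 on both sides.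

A reaction energy is, for both members, the difference between the separate, relaxed molecules of the two sides, left-hand side subtracted from right-hand side; reaction energies are ranked with their signs, the more negative being the lower, and not ranked at 1.0 kcal/mol or less apart; neither the level nor the medium changes: each number is a reaction energy at B3LYP-D3(BJ)/def2-SVP in the gas phase; the structures of reactants and products were optimised once, at B3LYP-D3(BJ)/def2-SVP, and their harmonic frequencies come from that level too; free energy is meant at 298.15 K, with each molecule as an ideal gas at 1 atm; where two molecules become one, the free motion of two is traded for vibration in one, and the entropy so lost puts the reaction energy in free energy above the electronic one.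

Taken in electronic energy, the reaction energy is -69.6 kcal/mol in the acetoxy member's case and -65.5 kcal/mol in the acetoxymethyl member's; the difference comes to 4.1 kcal/mol, and the lower value belongs to the acetoxy member.

In free energy, -51.3 kcal/mol is computed as the reaction energy of the acetoxy member, -46.9 kcal/mol as that of the acetoxymethyl member: a difference of 4.4 kcal/mol, and the acetoxy member lies lower.

Subtracting the acetoxy member's reaction energy from the acetoxymethyl member's gives the energy of a formal exchange: the acetoxymethyl member's reaction forwards, the acetoxy member's backwards.

The shifts from electronic energy to free energy are +18.3 kcal/mol (the acetoxy member) and +18.6 kcal/mol (the acetoxymethyl member); the difference reads +4.1 kcal/mol in electronic energy and +4.4 kcal/mol in free energy and so changes by 0.3 kcal/mol.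

For 196 pairs from 175 reactions of the class, the median shift of a reaction energy is 17.9 kcal/mol in size, the median change of a difference 0.4 kcal/mol; eight in ten differences change by 0.8 kcal/mol or less; of 136 pairs with a lower member in electronic energy, that member is still the lower in free energy in 121, the other one in none, and the call is too close in 15; that count includes this pair.

For one more pair from the class, carry the difference in electronic energy over unchanged; eight times out of ten the difference in free energy lies within 0.8 kcal/mol of that; the lower member stays the lower in 121 of 136 pairs that can be ranked; one reaction energy alone shifts by 17.9 kcal/mol in the median, at least double the 0.4 kcal/mol of a difference; the 0.8 kcal/mol reflects how the differences scatter, not how accurate the harmonic treatment is.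

This pair: a change of 0.3 kcal/mol in the difference, within the 0.8 kcal/mol that covers eight pairs in ten; the ranking is the same both times: the acetoxy member lies lower in electronic energy and in free energy.

How often such an estimate holds was counted on some computed cases of the class; for further cases it may hold less often.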